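`c1ccc([C:2]#[N+:4][S-:8])cc1.c1coc([CH:6]=[CH2:5])c1`

The bonds we have to make are C2-C6 and S8-C5, and we write them into the step on the board: `c1ccc([C:2]#[N+:4][S-:8])cc1.c1coc([CH:6]=[CH2:5])c1>>c1ccc([C:2]2=[N:4][S:8][CH2:5][C@H:6]2c2ccco2)cc1`. The step drawn here, read from left to right, is a 1,3-dipolar cycloaddition of a nitrile sulfide to an alkene. Let us read the left side slowly. In the nitrile sulfide a phenyl ring stands on C2, C2 is joined to N4 by a triple bond, and N4 carries S8. N4 bears a formal positive charge and S8 a formal negative one. In the alkene the furan ring stands on C6, and C5 is a methylene end.

Now the right side. No bond is drawn as breaking. C6-C5 drops to a single bond, and C2-N4, triple on the left, is drawn double on the right. The product carries no formal charges, and C2, N4, S8, C5 and C6 close a five-membered ring, with the phenyl ring on C2 and the furan ring on C6.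

We have the saddle point and the minima on both sides from an optimisation at B3LYP-D3(BJ)/def2-SVP, and each other level on our board is a single point on those geometries. So we have open questions. How high is the barrier at each level? What does each level give for the reaction energy? How far apart do the levels stand for this one saddle point?

Here the level is B3LYP-D3(BJ)/def2-SVP in the gas phase, energies are told in electronic energy and a barrier is measured from the separated molecules, save where something else is named. For our step the calculation finds a barrier that comes to 5.7 kcal/mol above the separated molecules, in electronic energy at B3LYP-D3(BJ)/def2-SVP in the gas phase. A single point on the saddle point and its minima yields a barrier that comes to 17.1 kcal/mol above the separated molecules, in electronic energy at B3LYP/6-31G(d)//B3LYP-D3(BJ)/def2-SVP in the gas phase. Our remaining single point yields a barrier that comes to 6.1 kcal/mol above the separated molecules, in electronic energy at PBE0-D3(BJ)/def2-TZVP//B3LYP-D3(BJ)/def2-SVP in the gas phase.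

Now the two ends of the step, with the nitrile sulfide and the alkene apart on the left and the product on the right. Between those ends we have a reaction energy of -39.4 kcal/mol between the separate, relaxed molecules of the two sides, in electronic energy at B3LYP-D3(BJ)/def2-SVP in the gas phase. The next single point returns a reaction energy of -30.1 kcal/mol between the separate, relaxed molecules of the two sides, in electronic energy at B3LYP/6-31G(d)//B3LYP-D3(BJ)/def2-SVP in the gas phase. The remaining one returns a reaction energy of -47.0 kcal/mol between the separate, relaxed molecules of the two sides, in electronic energy at PBE0-D3(BJ)/def2-TZVP//B3LYP-D3(BJ)/def2-SVP in the gas phase.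

Back to the saddle point, then: how large is the shift for each single point?  Going from B3LYP-D3(BJ)/def2-SVP to B3LYP/6-31G(d)//B3LYP-D3(BJ)/def2-SVP, in electronic energy in the gas phase, raises the barrier, counted from the separated molecules, by 11.4 kcal/mol. Going from B3LYP-D3(BJ)/def2-SVP to PBE0-D3(BJ)/def2-TZVP//B3LYP-D3(BJ)/def2-SVP, in electronic energy in the gas phase, moves the barrier, counted from the separated molecules, by 0.4 kcal/mol: the two values count as about the same.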